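`FC(F)(F)[c:8]1ccc[cH:7][c:5]1-[c:6]1[cH:2]c2cncnc2n[c:4]1[NH2:1]`, case A, is my first drawing. Walk it from the far end: a pyrimidine ring is fused to a pyridine ring, the pyridine nitrogen sits beside C4, and C6 of that pyridine ring carries a benzene ring through its bond to C5. `Fc1ccc(-n2n[cH:16][c:11]3c2nc[cH:17][c:12]3-[c:9]2[cH:13]ncn[c:15]2[C:14](F)(F)F)cc1`, case B, is my second drawing. Here the walk starts at a fluorophenyl group on a pyrazole nitrogen; the pyrazole is fused to a pyridine ring, and C12 of that pyridine ring carries a pyrimidine ring through its bond to C9.

The geometries and energies are those of OrbMol v2, which is a neural network potential. Both axes join a fused pyridine ring to an unfused ring with a trifluoromethyl group on one flank. What differs at the axis is that unfused ring, benzene in case A and pyrimidine in case B, along with the ring fused to the pyridine, pyrimidine in case A and pyrazole in case B. The step, each time, is a biaryl-type turn through the plane. Read the flanks of each axis first, then see which flank meets which on the way through.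

Take the benzene ring of case A, with the fused pyridine across from it. Around C6-C5 of case A, C8 bears a trifluoromethyl group, C7 bears a hydrogen, C4 bears an amino group and C2 bears a hydrogen. Going through the plane brings C4 of case A past C7 and C2 past C8. Now follow the angle between the rings. The twist about C6-C5 of case A moves from about 80° through 5° at the saddle to about 80°. Each edge deserves its own look at the top of the turn. On the edge where C4 of case A faces C7, the closest contact at the saddle point is H1···H7 at 1.84 Å. Gas-phase electronic energy is meant, measured from the starting form. The turn costs a 20.3 kcal/mol barrier for case A. One starting conformer of each molecule was followed. The end of case A lies at 0.1 kcal/mol against the start, which counts as level.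

The same reading order serves for case B, starting again at the flanks. Around C12-C9 of case B, C17 bears a hydrogen, C11 belongs to a fused ring, C13 bears a hydrogen and C15 bears a trifluoromethyl group. At the transition state C11 of case B faces C13 and C17 faces C15. The twist of one ring against the other of case B is about 60° at the start, 1° in the transition structure and about 65° at the end. On the edge where C11 of case B faces C13, the closest contact at the transition state is H16···H13 at 1.75 Å. Look beyond the ring atoms as well. The group joined through C15-C14 of case B turns as well. This turn costs a barrier of 11.4 kcal/mol for case B. End minus start of case B comes to 0.0 kcal/mol, and the two count as level.

A word on where the energies come from. The potential aims to copy ωB97M-V/def2-TZVPD. Keep the limits in view when you use this note. Each molecule has a single located saddle point here, and more may exist. Case B carries a fluorophenyl group on its pyrazole, and case A carries a fused pyrimidine at its far end. These molecules differ in more than the groups next to the axis. Side by side, the turns read like this. Case B passes over a barrier 8.9 kcal/mol lower than that of case A.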